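What sits on the reacting atoms in `Fc1ccc([NH2+:4][BH3-:6])cc1.C1CC1[N:7]=[CH2:9]>>Fc1ccc([NH:4][BH2:6])cc1.C1CC1[NH:7][CH3:9]`? In the amine borane, N4 bears a phenyl ring with fluorine para to it, the hydrogen H4, a second hydrogen and the boron B6, and it carries the formal plus charge. B6 bears H6 and two further hydrogens, and it carries the formal minus charge. In the imine, N7 bears a cyclopropyl group and is double-bonded to C9, a methylene end with two hydrogens.

The step drawn here, read from left to right, is a transfer of two hydrogens from an amine borane to an imine.

Which bonds change, and between which atoms? H4-N4 breaks and H4-N7 forms. B6-H6 breaks and H6-C9 forms. C9-N7 drops to a single bond.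

What is new in the products? The amine `[CH3:9][NH:7]C1CC1` has the former H4 on N7 and a methyl group at C9. In `[BH2:6][NH:4]c1ccc(F)cc1`, N4 bears one hydrogen, B6 bears two, and neither atom carries a formal charge.

Geometries from B3LYP-D3(BJ)/def2-SVP; on them electronic energies in the gas phase, barriers from the separated molecules. 2.6 kcal/mol at B3LYP-D3(BJ)/def2-SVP, 7.5 kcal/mol at B3LYP-D3(BJ)/def2-TZVP: this step's barrier moves by +4.9 kcal/mol between the two. The class's own record, 122 steps computed alike: a median move of +4.6 kcal/mol, eight of ten from +4.1 kcal/mol to +5.8 kcal/mol: this step lies inside that span. For a next step of this class computed alike, add the class's median to its barrier at B3LYP-D3(BJ)/def2-SVP and allow 1.2 kcal/mol either way for the barrier at B3LYP-D3(BJ)/def2-TZVP: of the steps counted, eight of ten or more bear that out. With no median added, this step's two barriers, 2.6 kcal/mol and 7.5 kcal/mol, are 4.9 kcal/mol apart; counting the median in, the sum is 7.2 kcal/mol, the distance 0.3 kcal/mol: within the allowance. This step is not among the 122 steps counted.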